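The forecaster in this case had the drawn structures, the list of bonds that change, the level and the medium; it had no number of the calculation, neither an energy nor a distance. Partner A is `C[CH2:3][CH3:9]`, which bears C3, H3, H9 and C9, and partner B is `N/[CH:4]=[CH:1]/N`, which bears C1 and C4. In partner A, C3 is the central carbon and carries H3, while C9 is a terminal carbon and carries H9. In partner B, C1 and C4 are joined by a double bond, and each of them carries an amino group. The drawing shows a step that moves two hydrogens across: C3-H3 and C9-H9 break, H3-C1 and H9-C4 form, C3-C9 rises to a double bond and C1-C4 drops to a single bond. The reacting atoms C3, H3, C1, C4, H9 and C9 form a ring of six atoms at the transition state. What the drawing leaves open is the height of the barrier and the distances within that ring.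

The forecaster reasoned that two strong carbon-hydrogen bonds of an unactivated alkane would have to break in a single step. To the forecaster, the secondary C3-H3 bond would be weakened only slightly, and the primary C9-H9 bond would be stronger still. It reasoned that neither radical stabilisation nor polar assistance would be available. The forecaster expected a barrier in the range of thermal dihydrogen transfers between hydrocarbons. The amino groups were thought to stabilise the double bond by conjugation, and that stabilisation would be lost on saturation. The forecaster judged that one carbon-carbon pi bond would be traded for another. It concluded that the two sides would lie close in energy, and it inferred that the transition state should stand roughly midway. Each hydrogen should then be shared about equally between its two carbons. H3 in particular was thought to sit nearly symmetrically between C3 and C1.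

The calculation can now speak to these points. For the energies, unless something else is named, an energy here is an electronic energy at ωB97M-V/def2-TZVP on geometries from B3LYP-D3(BJ)/def2-SVP in the gas phase, and a barrier is counted from the separated molecules. The step comes out with a barrier of 56.5 kcal/mol in electronic energy above the separated molecules at ωB97M-V/def2-TZVP//B3LYP-D3(BJ)/def2-SVP in the gas phase. The blind forecast of 57.0 kcal/mol for the barrier in electronic energy above the separated molecules at ωB97M-V/def2-TZVP//B3LYP-D3(BJ)/def2-SVP in the gas phase was 0.5 kcal/mol too high, which counts as a hit. The saddle point has a single imaginary frequency of 1455i cm-1, and along the path the bonds change in one stage.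

The geometry comes next, beginning with the bond that gives up H3. The optimised structure takes this bond from a C3-H3 distance of 1.10 Å at the reactant end of the path to a C3-H3 distance of 1.31 Å at the transition state. The forecast of 1.36 Å for C3-H3 was 0.05 Å too long, which counts as a hit. On the receiving carbon of that hydrogen, the calculation has an H3-C1 distance of 1.44 Å, on the way to an H3-C1 distance of 1.11 Å at the product end of the path. The blind forecast of 1.42 Å for H3-C1 at the transition state was 0.02 Å too short, which counts as a hit. The other transfer, that of H9, comes with a C9-H9 distance of 1.50 Å and an H9-C4 distance of 1.29 Å. Between the two breaking bonds, C3-H3 at the transition state, 1.31 Å, is shorter than C9-H9, 1.50 Å. Between the two forming bonds, H3-C1 at the transition state, 1.44 Å, is longer than H9-C4, 1.29 Å.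

The frontier orbitals of the two molecules offer another view of the pair. Partner A has the HOMO of partner A at -8.9 eV at B3LYP-D3(BJ)/def2-SVP and the LUMO of partner A at 1.6 eV at B3LYP-D3(BJ)/def2-SVP. Partner B has the HOMO of partner B at -5.2 eV at B3LYP-D3(BJ)/def2-SVP and the LUMO of partner B at 1.3 eV at B3LYP-D3(BJ)/def2-SVP. Across the pair, the gap from the HOMO of partner A to the LUMO of partner B at B3LYP-D3(BJ)/def2-SVP, 10.2 eV, is larger than the gap from the HOMO of partner B to the LUMO of partner A at B3LYP-D3(BJ)/def2-SVP, 6.8 eV.

Electron counts give a further measure of the saddle point. For these, charges are IAO charges and bond orders are Wiberg bond orders in the IAO basis, at B3LYP-D3(BJ)/def2-SVP. The H3 transfer shows a bond order of 0.53 for C3-H3 at the transition state and a bond order of 0.41 for H3-C1. The H9 transfer shows a bond order of 0.38 for C9-H9 and a bond order of 0.57 for H9-C4. H9 is thus shared less equally than the forecaster expected, lying further towards C4. The carbon-carbon bonds of the ring carry a bond order of 1.33 for C3-C9 and a bond order of 1.23 for C1-C4. Charge is the next quantity to inspect. Across the ring, partner A has given up 0.06 e of charge at the transition state, and partner B has taken up 0.06 e of charge at the transition state. The atom C3 goes with a charge of -0.21 e on C3 at the reactant end of the path and a charge of -0.17 e on C3 at the transition state.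

Bond orders can also be read as distance travelled along the path. For the H3 transfer, C3-H3 has covered 44% of the way to its product bond order, and H3-C1 has covered 43% of the way to its product bond order. For the H9 transfer, C9-H9 has covered 61% of the way to its product bond order, and H9-C4 has covered 60% of the way to its product bond order. Over the whole ring, on average the four forming and breaking bonds stand at 52% of their change in bond order. On the look of the transition state, the blind forecast that the transition state would be central holds: the transition state is central.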